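The reactant end of the path holds two plain molecules, the alcohol `OCC1OCCO1` and the ketone `O=C1CCC1`. With the atoms labelled, the step as drawn is `C1COC([CH2:5][OH:7])O1.C1C[C:4](=[O:8])C1>>C1COC([CH:5]=[O:7])O1.C1C[CH:4]([OH:8])C1`.

The step drawn here, read from left to right, is an uncatalysed transfer of two hydrogens from an alcohol to a carbonyl group.

Read it the way you would read any scheme on a whiteboard. Only these two molecules appear in the drawing, with no reagent, metal, acid or base beside them. The alcohol has a five-membered ring with two oxygens in it, and the ketone has a four-membered ring. In the alcohol, the side carbon C5 stands on the ring and carries O7 and H5, and H7 sits on O7. In the ketone, C4 is the ring carbon double-bonded to O8. Both rings stay whole in the drawing.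

Comparing the two sides, H5 moves from C5 to C4 and H7 moves from O7 to O8. Two bonds break, H5-C5 and O7-H7, and two new bonds form, H5-C4 and H7-O8. C5-O7 rises to a double bond, giving an aldehyde, and C4-O8 drops to a single bond, giving a ring alcohol.

What I want from the calculation is where the top of the climb sits, how high it is and how far the bonds have moved there. Two conventions apply from here on.

Energies are given in electronic energy at B3LYP-D3(BJ)/def2-SVP in the gas phase and a barrier is counted from the complex of the two partners, unless something else is named.

Bond orders are Wiberg bond orders in the IAO basis.

Now keep your eye on H7 and H5 and on the four bonds they make to C4, C5, O7 and O8.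

The point at 26% of the stretch of the path in which the bonds change has an electronic energy at B3LYP-D3(BJ)/def2-SVP in the gas phase of 24.0 kcal/mol above the complex of the two partners, with 1.61 Å for H5-C4 (bond order 0.14), 1.44 Å for H7-O8 (0.19), 1.13 Å for H5-C5 (0.78), 1.00 Å for O7-H7 (0.68).

Where does the transition state lie?

The transition state comes at 42% of the stretch of the path in which the bonds change.

How high is that pass?

In the calculation, the climb comes out as a 35.0 kcal/mol barrier in electronic energy above the complex of the two partners at B3LYP-D3(BJ)/def2-SVP in the gas phase. Beside it stands a 40.3 kcal/mol barrier in electronic energy above the complex of the two partners at ωB97M-V/def2-TZVP//B3LYP-D3(BJ)/def2-SVP in the gas phase.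

How far have the four bonds moved at the transition state?

At the transition state the four forming and breaking bonds stand, on average, at 52% of their change in bond order; under 40% counts as early and over 60% as late, so it is central; the per cent of the stretch measures something else, the place on the way.

The path has a single stage.

Next look at the receiving atoms C4 and O8, and at C5 and O7 on the giving side.

The point at 50% of the stretch of the path in which the bonds change has an electronic energy at B3LYP-D3(BJ)/def2-SVP in the gas phase of 31.8 kcal/mol above the complex of the two partners, with 1.20 Å for H5-C4 (bond order 0.65), 1.03 Å for H7-O8 (0.64), 1.47 Å for H5-C5 (0.27), 1.39 Å for O7-H7 (0.23).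

From the point at 50% of that stretch the energy has 21.5 kcal/mol yet to fall to the minimum at the product end of the path.

The calculation gives a 10.3 kcal/mol reaction energy in electronic energy between the minima at the two ends of the path at B3LYP-D3(BJ)/def2-SVP in the gas phase.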